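`CC(C)=C(C)N[CH:5](N)[OH:1]`

Carbon C5 of the reactant in `CC(C)=C(C)N[CH:5](N)[OH:1]>>CC(C)=C(C)N[C:5](N)=[O:1].[H][H]` bears four groups: a hydroxyl group, a primary amino group, a secondary amine nitrogen and the hydrogen H5. The class of this step gathers steps that start from one molecule, drawn from two public data sets and recomputed alike, in each of which, as here, a hydrogen-hydrogen bond forms, a carbon-hydrogen bond breaks, a hydrogen-oxygen bond breaks and a carbon-oxygen single bond becomes a double bond. Of a structure only the changing bonds, and which of them have an atom in common, decide on membership; 9 non-hydrogen atoms is the largest member's size. The reactant is one neutral, acyclic molecule. Its secondary nitrogen carries one hydrogen and links C5 to an alkene carbon; that carbon bears a methyl group, and the other alkene carbon bears two methyl groups. O1 carries only H1 beyond C5, and the primary amino nitrogen carries two hydrogens. H5 on C5 and H1 on O1 stand on directly bonded atoms, one hydrogen at each end of C5-O1. C5-H5 and O1-H1 break, H1-H5 forms between these two hydrogens, and C5-O1 rises to a double bond. At the saddle point C5, O1, H1 and H5 form a ring of four atoms. The products are two separate molecules: dihydrogen, and a urea whose carbonyl carbon C5 bears O1 and both nitrogens. The geometries come from B3LYP-D3(BJ)/def2-SVP; the barriers, electronic energies in the gas phase, count from the minimum at the reactant end of the path. 62.8 kcal/mol at M06-2X/def2-TZVP, 59.5 kcal/mol at ωB97M-V/def2-TZVP: this step's barrier moves by -3.3 kcal/mol between the two. Of its class 106 steps are computed alike: for them that move has a median of -1.8 kcal/mol, and eight of ten lie between -2.7 kcal/mol and -1.4 kcal/mol: this step lies under the lower end of that span. What carries over to a next step computed alike is the barrier at M06-2X/def2-TZVP plus the class's median, with an allowance of 0.9 kcal/mol, as an estimate of the barrier at ωB97M-V/def2-TZVP: the sum lay that near in eight of ten or more of the steps counted. This step's own barriers, 62.8 kcal/mol at M06-2X/def2-TZVP and 59.5 kcal/mol at ωB97M-V/def2-TZVP, differ by 3.3 kcal/mol; with the median added the sum reads 61.0 kcal/mol and misses by 1.5 kcal/mol: outside the allowance. This step belongs to the 106 steps counted.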